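How far does the barrier of this rearrangement shift between two kinds of calculation, and what should I allow for on a next step of its kind?

Start with the drawing, `C[O:1][C@:4](C)(N)[CH2:9][CH2:7]C>>C[O:1][CH2:9][C@:4](C)(N)[CH2:7]C`: C4 carries four different groups, namely a methoxy group through O1, a methyl group, an amino group and a propyl chain that begins at C9. Oxygen and nitrogen share C4 in the reactant. C9 and C7 are the two methylene carbons of that chain, and C7 bears its terminal methyl group. C4 carries no hydrogen, while C9 and C7 each carry two. This step is classed by the bonds that change in it: a carbon-carbon bond forms, a carbon-oxygen bond forms, a carbon-carbon bond breaks and a carbon-oxygen bond breaks; the other members are steps that start from one molecule, taken from two public data sets and computed anew, that share this pattern. The sorting looks at the changing bonds and at which of them share an atom, at nothing beyond in the molecule; the members hold up to 10 non-hydrogen atoms.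

Now the step itself. One molecule is all there is on each side, with no partner. C4-O1 breaks and C9-C7 breaks, and the two new bonds are C9-O1 and C4-C7. The methoxy group and the ethyl fragment trade places between C4 and C9. At the saddle point O1, C4, C7 and C9 form a ring of four atoms. What is new in the product is an ethyl group on C4, attached through C7, and a methoxymethyl group on C4, with O1 now on C9.

Geometries from B3LYP-D3(BJ)/def2-SVP; on them electronic energies in the gas phase, barriers from the minimum at the reactant end of the path. This step's barrier is 89.0 kcal/mol at B3LYP-D3(BJ)/def2-SVP and 93.0 kcal/mol at ωB97M-V/def2-TZVP: it moves by +4.0 kcal/mol. Among the 95 steps of its class computed alike the median move is +4.9 kcal/mol; between +1.5 kcal/mol and +8.1 kcal/mol lie eight of ten: this step lies inside that span. An estimate for a next step of the class computed alike: its barrier at B3LYP-D3(BJ)/def2-SVP and the class's median on top, 3.4 kcal/mol either way, for the barrier at ωB97M-V/def2-TZVP; eight of ten or more of the counted steps bear that out. For this step the sum of 89.0 kcal/mol and the median is 93.9 kcal/mol; the barrier at ωB97M-V/def2-TZVP is 93.0 kcal/mol, 0.9 kcal/mol away, within the allowance; without the median the distance is 4.0 kcal/mol. This step is itself among the 95 steps counted.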